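A: On both sides of this step the bonds are identical: the same imidazole, the same naphthalene, and the same piperidine ring with its hydroxymethyl group, joined through the carboxamide. The drawing serves for start and end alike: `N1(C(c2[n:1]([CH3:8])[c:4](-[c:9]3[c:3]4c(ccc[cH:5]4)cc[cH:7]3)[n:6]c2C)=O)CCC(CO)CC1`

B: The moving part is C9-C4, the single bond from the naphthalene to the imidazole. The step is the passage of two joined aromatic rings through a common plane.

A: What flanks that bond? The imidazole also has a methyl group on the carbon beside N6 and the carboxamide on the carbon beside N1, but those lie one atom further out.

B: Around C9-C4, N1 bears a methyl group, N6 is bare, C3 belongs to a fused ring and C7 bears a hydrogen. Going through the plane brings C3 past N6 and C7 past N1.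

A: A second flat form, C3 beside N1, was left out. A forecaster worked from the drawing and the motion alone. Both energies and geometries were produced by OrbMol v2 (a neural network potential). The forecast comes first, then those results.

B: The forecaster thought the ring pair began well twisted, with the methyl group on N1 pushed toward the naphthalene side and buttressed by the neighbouring carboxamide. The forecaster judged that H5 met only mild repulsion at N6, a bare nitrogen with a free lone pair, and perhaps a slight attraction, which left H7 against the methyl hydrogens H8 as the main clash in this flat form. That form seemed the easier of the two, since the other one drove H5 straight into the methyl group. The five-membered ring splayed its outer bonds wide, so the forecaster took the crowding as moderate, with in-plane bending and a turn of the methyl group relieving some of it. Regained conjugation in the plane was thought to offset part of the cost, while the contact between H5 and N6 still added some strain. The forecaster settled on a start twist larger than that of a simple phenyl analogue and a modest barrier, with the carboxamide and the piperidine tail only reorienting a little.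

A: What did the calculation give for the twist?

B: The twist of one ring against the other reads 1° in the transition structure, against about 55° in the form it leaves and about 60° in the form it reaches. For the twist at the start the guess came to 60°, about 5° too wide.

A: And the contacts on each side of the axis?

B: At the saddle point, where C3 meets N6, H5···N6 is down to 2.06 Å. Where C7 passes N1, the nearest approach is H7···H8 at 1.99 Å.

A: What happens to the framework around C4?

B: The angle C9-C4-N6 is 125° in the form it leaves, 123° at the saddle and 125° in the form it reaches. C9-C4 runs from 1.48 Å through 1.49 Å in the transition state to 1.48 Å. At the transition state the dihedral angle C3-C9-C4-N1 comes to 179°.

A: The potential approximates ωB97M-V in def2-TZVPD. What about the energy?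

B: Numbers mean gas-phase electronic energy, counted from the starting minimum. The passage through the plane carries a barrier of 8.0 kcal/mol. The barrier is that of one initial conformer.

A: How do the two ends compare?

B: The end minus the start comes to 0.4 kcal/mol, and the two count as level.

A: How did the forecast fare on the barrier?

B: On the barrier the forecaster gave 6.5 kcal/mol, which is 1.5 kcal/mol too low.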